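`C[C:2](=O)[O:1]/[CH:3]=[N:9]/c1ccccc1>>C[C:2](=O)[N:9](c1ccccc1)[CH:3]=[O:1]`

`COC(=O)c1ccc(/[N:9]=[CH:3]/[O:1][C:2](C)=O)cc1>>COC(=O)c1ccc([N:9]([CH:3]=[O:1])[C:2](C)=O)cc1`

The two reactions shown share their class: either one, taken from left to right as drawn, is a Mumm rearrangement.

The single change between the two structures is the group on N9: a plain phenyl ring in the phenyl member, a ring carrying a methoxycarbonyl group in the 4-(methoxycarbonyl)phenyl member. That methoxycarbonyl group stands on the ring carbon opposite the one bonded to N9.

On the left-hand side of each reaction stands one molecule. An acetyl group, with C2 as its carbonyl carbon, is bonded through O1 to C3. C3 carries one hydrogen and a double bond to N9, and N9 bears the ring.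

On the right-hand side stands one molecule again. N9 holds three single bonds: to the ring, to the acetyl carbon C2 and to C3. C3 is now a formyl carbon, with its hydrogen and a double bond to O1.

In both reactions the bond N9-C2 forms and the bond O1-C2 breaks. C3-O1 rises to a double bond, and C3-N9 drops to a single bond.

The changed group sits directly on N9 on both sides, so the ring is attached to an atom whose bonds change. The methoxycarbonyl group sits further off, across the ring from N9, on each side of the reaction.

Structures are not part of the comparison: reactants and products are those optimised at B3LYP-D3(BJ)/def2-SVP for both levels; gas phase and electronic energy are common to the four reaction energies; both reaction energies are defined alike: the difference between the reactant and the product, each at its lowest located minimum, with the left-hand side subtracted; reaction energies are ranked with their signs, the more negative being the lower, and not ranked at 1.0 kcal/mol or less apart.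

At M06-2X/def2-TZVP, -15.0 kcal/mol is computed as the reaction energy of the phenyl member, -8.6 kcal/mol as that of the 4-(methoxycarbonyl)phenyl member; the two differ by 6.4 kcal/mol, with the phenyl member the lower.

At ωB97M-V/def2-TZVP the phenyl member shows a reaction energy of -16.4 kcal/mol, the 4-(methoxycarbonyl)phenyl member one of -9.5 kcal/mol, so that the phenyl member lies 6.9 kcal/mol lower.

The difference, the 4-(methoxycarbonyl)phenyl member's reaction energy less the phenyl member's, is itself a reaction energy: that of a formal exchange, the 4-(methoxycarbonyl)phenyl member's reaction run forwards and the phenyl member's run backwards.

As the level changes, the phenyl member's reaction energy shifts by -1.4 kcal/mol, the 4-(methoxycarbonyl)phenyl member's by -0.9 kcal/mol; the difference reads +6.4 kcal/mol at M06-2X/def2-TZVP and +6.9 kcal/mol at ωB97M-V/def2-TZVP and so changes by 0.5 kcal/mol.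

Within the class (136 counted pairs from 109 reactions), the median sizes are 0.3 kcal/mol for the shift of a reaction energy and 0.2 kcal/mol for the change of a difference; in eight pairs out of ten the change stays at 1.0 kcal/mol or less; of 103 pairs with a lower member at M06-2X/def2-TZVP, that member is still the lower at ωB97M-V/def2-TZVP in 102, the other one in none, and the call is too close in 1; that count includes this pair.

If a further pair from the class is to be judged, the difference at ωB97M-V/def2-TZVP can be put equal to the one at M06-2X/def2-TZVP, a rule that is off by 1.0 kcal/mol or less eight times out of ten; the ranking is kept in 102 of 103 ranked pairs; the 0.2 kcal/mol of a difference compares with 0.3 kcal/mol for a reaction energy on its own: larger, though not double; the 1.0 kcal/mol reflects how the differences scatter, not how accurate either level is.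

Carried over unchanged, this pair's difference would be off by 0.5 kcal/mol, within the 1.0 kcal/mol allowed; at M06-2X/def2-TZVP as at ωB97M-V/def2-TZVP, the lower reaction energy belongs to the phenyl member.

How often such an estimate holds was counted on some computed cases of the class; for further cases it may hold less often.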